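`O=[C:2]1[CH2:8]/[C:5](=C\c2ncco2)[O:9]1`

C8-C5 and C2-O9 are the bonds to watch in `O=[C:2]1[CH2:8]/[C:5](=C\c2ncco2)[O:9]1>>O=[C:2]=[CH2:8].C(c1ncco1)=[C:5]=[O:9]`. As drawn, from left to right, this step is a [2+2] cycloreversion of a 4-alkylidene beta-lactone to two ketenes.

The reactant, `O=[C:2]1[CH2:8]/[C:5](=C\c2ncco2)[O:9]1`, is built on a four-membered ring of three carbons and one oxygen. C2 is the lactone carbonyl carbon, with its carbonyl oxygen outside the ring, and it is bonded to C8 and O9. C8 is a methylene carbon with two hydrogens, and it links C2 to C5. O9 is the ring oxygen, bonded to C2 and C5. C5 carries a double bond out of the ring to a carbon with one hydrogen and an oxazole ring, attached through the oxazole carbon between its nitrogen and its oxygen.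

The product side has two separate molecules. C8-C5 and C2-O9 are gone, and no pair of atoms that stood unbonded in the reactant is newly joined. One product, `[CH2:8]=[C:2]=O`, is the unsubstituted ketene, holding C8, C2 and the carbonyl oxygen, and here C8-C2 rises to a double bond. The other, `[O:9]=[C:5]=Cc1ncco1`, is a ketene bearing the oxazole ring on its end carbon, and here O9-C5 rises to a double bond.

The energies are electronic, in the gas phase; by reaction energy is meant the difference between the separate, relaxed molecules of the two sides; both levels are run on one set of geometries, from B3LYP-D3(BJ)/def2-SVP. From B3LYP-D3(BJ)/def2-SVP to B3LYP-D3(BJ)/def2-TZVP this step's reaction energy goes from 30.3 kcal/mol to 24.1 kcal/mol: the reaction energy shifts by -6.2 kcal/mol. Within the class, over 54 counted steps, the shift has a median of -6.3 kcal/mol, eight of ten from -7.4 kcal/mol to -6.0 kcal/mol; this step, one of those counted, lies inside that span. As to a further step of the class, the class's rule gives its reaction energy at B3LYP-D3(BJ)/def2-TZVP as the one at B3LYP-D3(BJ)/def2-SVP less 6.3 kcal/mol, with a margin of 1.1 kcal/mol (how far the span above reaches from its median); such a margin covers the move from one level to the other and says nothing of the error left at the second. On this step: 30.3 kcal/mol less 6.3 kcal/mol gives 24.0 kcal/mol; at B3LYP-D3(BJ)/def2-TZVP the calculation gives 24.1 kcal/mol; the difference, 0.1 kcal/mol, is inside the margin.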